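A: On the left of `O=[S@@:6]1[O:4][CH2:8][CH:5]=[CH:7][C@H:2]1C1CCC1>>O=[S:6]=[O:4].C1CC(/[CH:2]=[CH:7]\[CH:5]=[CH2:8])C1`, C2 carries the cyclobutyl group and is bonded to S6. S6 bears an exocyclic oxygen besides ring atom O4, and C8 is a methylene end bonded to O4. C5 and C7 share the ring double bond, and the ring counts six atoms.

B: And on the right?

A: C2-S6 and C8-O4 break. C2-C7 and C5-C8 rise to double bonds, C7-C5 drops to a single bond, and O4-S6 rises to a double bond.

As drawn, from left to right, this step is a retro-hetero-Diels-Alder loss of sulfur dioxide from a sultine to a diene.

B: What would one expect from the structures alone?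

A: The forecaster judged the sultine to be a weakly bound adduct. It reasoned that C2-S6 would stretch readily as a long, polarizable bond. It also expected C8-O4 to stretch readily because that bond is allylic. The cyclobutyl group should nudge the barrier down. For the energy of the whole step, the forecaster argued that two sigma bonds would be traded for two new pi bonds and diene conjugation. It expected the products to lie above the sultine because the cycloaddition forming it should be only slightly exothermic.

B: How high is the climb?

A: Barriers are counted from the reactant at its lowest located minimum; unless something else is named they are given in electronic energy, in the gas phase, at ωB97M-V/def2-TZVP//B3LYP-D3(BJ)/def2-SVP. The path computed for this step runs through the endo saddle point. The calculation arrives at a barrier in electronic energy above the reactant at its lowest located minimum at ωB97M-V/def2-TZVP//B3LYP-D3(BJ)/def2-SVP in the gas phase that comes to 29.9 kcal/mol.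

The blind forecast of 22.0 kcal/mol for the barrier in electronic energy above the reactant at its lowest located minimum at ωB97M-V/def2-TZVP//B3LYP-D3(BJ)/def2-SVP in the gas phase was 7.9 kcal/mol too low.

B: What comes after bare electronic energy?

A: Zero-point energy is the vibrational energy that a molecule keeps even at absolute zero. With that term included, the step shows a barrier in electronic energy with zero-point energy above the reactant at its lowest located minimum at ωB97M-V/def2-TZVP//B3LYP-D3(BJ)/def2-SVP in the gas phase that comes to 28.1 kcal/mol. Enthalpy brings a barrier in enthalpy above the reactant at its lowest located minimum at ωB97M-V/def2-TZVP//B3LYP-D3(BJ)/def2-SVP in the gas phase that comes to 28.3 kcal/mol.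

B: And free energy?

A: The harmonic treatment gives a barrier in free energy (harmonic, 1 atm) above the reactant at its lowest located minimum at ωB97M-V/def2-TZVP//B3LYP-D3(BJ)/def2-SVP in the gas phase that comes to 27.7 kcal/mol. Its counterpart at the other standard state is a barrier in free energy (harmonic, 1 M) above the reactant at its lowest located minimum at ωB97M-V/def2-TZVP//B3LYP-D3(BJ)/def2-SVP in the gas phase that comes to 27.7 kcal/mol. Low modes after Grimme give a barrier in free energy (low modes after Grimme, 1 atm) above the reactant at its lowest located minimum at ωB97M-V/def2-TZVP//B3LYP-D3(BJ)/def2-SVP in the gas phase that comes to 27.8 kcal/mol. At the other standard state, that treatment gives a barrier in free energy (low modes after Grimme, 1 M) above the reactant at its lowest located minimum at ωB97M-V/def2-TZVP//B3LYP-D3(BJ)/def2-SVP in the gas phase that comes to 27.8 kcal/mol.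

B: What do other levels give on the same geometries?

A: Keeping the structures of the saddle point and of the minima on both sides as B3LYP-D3(BJ)/def2-SVP gave them, the barrier in electronic energy above the reactant at its lowest located minimum in the gas phase is 24.6 kcal/mol at B3LYP-D3(BJ)/def2-SVP, 19.7 kcal/mol at B3LYP-D3(BJ)/def2-TZVP, 30.2 kcal/mol at PBE0-D3(BJ)/def2-SVP, 25.9 kcal/mol at PBE0-D3(BJ)/def2-TZVP and 29.9 kcal/mol at ωB97M-V/def2-TZVP.

B: Taken against the geometry's own level?

A: Changing the basis set alone, going from B3LYP-D3(BJ)/def2-SVP to B3LYP-D3(BJ)/def2-TZVP//B3LYP-D3(BJ)/def2-SVP, in electronic energy in the gas phase, lowers the barrier, counted from the reactant at its lowest located minimum, by 4.9 kcal/mol. Changing the functional alone, going from B3LYP-D3(BJ)/def2-SVP to PBE0-D3(BJ)/def2-SVP//B3LYP-D3(BJ)/def2-SVP, in electronic energy in the gas phase, raises the barrier, counted from the reactant at its lowest located minimum, by 5.6 kcal/mol. With both changed, going from B3LYP-D3(BJ)/def2-SVP to PBE0-D3(BJ)/def2-TZVP//B3LYP-D3(BJ)/def2-SVP, in electronic energy in the gas phase, raises the barrier, counted from the reactant at its lowest located minimum, by 1.3 kcal/mol.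

B: Where does the step lead?

A: The step has a reaction energy of 6.8 kcal/mol in electronic energy between the minima at the two ends of the path at ωB97M-V/def2-TZVP//B3LYP-D3(BJ)/def2-SVP in the gas phase. The calculation also has a reaction energy of 9.5 kcal/mol in electronic energy between the minima at the two ends of the path at B3LYP-D3(BJ)/def2-SVP in the gas phase. The fragments show a reaction energy of 9.8 kcal/mol in electronic energy between the separate, relaxed molecules of the two sides at ωB97M-V/def2-TZVP//B3LYP-D3(BJ)/def2-SVP in the gas phase.

The blind forecast of 6.0 kcal/mol for the reaction energy in electronic energy between the separate, relaxed molecules of the two sides at ωB97M-V/def2-TZVP//B3LYP-D3(BJ)/def2-SVP in the gas phase was 3.8 kcal/mol too low.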